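Start with what sits at the reacting atoms in `C/[N:1]=[C:4](\C)[O:2][c:8]1ccccc1C=O>>C[N:1]([C:4](C)=[O:2])[c:8]1ccccc1C=O`. N1 carries a methyl group, C4 carries a methyl group of its own, and a double bond joins these two atoms. C4 also holds O2, and O2 links through to C8, a carbon of a benzene ring. Next to C8 on that ring stands a formyl group. As drawn, from left to right, this step is a Chapman rearrangement.

What is the reactant, then? It is an aryl imidate: C4 has its methyl group, its double bond to nitrogen and a single bond to oxygen, and that oxygen carries the ring. How many atoms take part in the change? Four are labelled: N1, O2, C4 and C8. Both methyl groups, the other five ring carbons and the formyl group stand as drawn on both sides of the arrow.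

Which bonds change? Look at C8. On the left it is bonded to O2, on the right to N1. So C8-O2 breaks and C8-N1 forms, both at this one ring carbon. And between the other atoms? N1 and O2 stay joined to C4 on both sides, but the bond orders change: C4-N1 drops to a single bond, and O2-C4 rises to a double bond.

What do you have on the right, then? An amide: N1 now bears three carbons, namely its methyl group, C4 and the ring carbon C8, and O2 is a carbonyl oxygen on C4.

In this class one molecule passes through the saddle point; level, geometries and harmonic frequencies: B3LYP-D3(BJ)/def2-SVP, gas phase; both barriers count from the reactant at its lowest located minimum. Vibrations keep half a quantum each even at absolute zero: the zero-point energy; its change on the way to the saddle point goes into the barrier. A correction of -1.1 kcal/mol leads from 31.9 kcal/mol in electronic energy to 30.8 kcal/mol with zero-point energy. In the 127 reactions counted for this class the median correction is -1.7 kcal/mol, four in five from -1.9 kcal/mol to -1.4 kcal/mol. Taking 1.7 kcal/mol off the electronic barrier of each of these reactions gave the one with zero-point energy to within 0.3 kcal/mol in at least four cases in five: the margin to keep. For this reaction the median correction gives 30.2 kcal/mol, the computed barrier 30.8 kcal/mol: a gap of 0.6 kcal/mol, outside the margin.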